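The oxazol-2-yl member is drawn as `C[C:8]1=[C:3](c2ncco2)[CH2:4][C:7](=[O:6])[CH2:5]1>>C[C:8]([C:3](c1ncco1)=[CH2:4])=[CH2:5].[C-:7]#[O+:6]`, and the 2-furyl member as `C[C:8]1=[C:3](c2ccco2)[CH2:4][C:7](=[O:6])[CH2:5]1>>C[C:8]([C:3](c1ccco1)=[CH2:4])=[CH2:5].[C-:7]#[O+:6]`. The two reactions drawn here belong to one class: read from left to right, each is a cheletropic loss of carbon monoxide from a cyclic ketone to a diene.

The single change between the two structures lies in the five-membered ring attached to C3: the oxazol-2-yl member carries an oxazol-2-yl group there, the 2-furyl member a 2-furyl group. Each group is joined through a ring carbon bonded to the ring oxygen. The other ring neighbour of that carbon is a nitrogen in the oxazol-2-yl group and a carbon bearing hydrogen in the 2-furyl group. The rest of the drawing is common to both members. Each reactant is a five-membered cyclic ketone: C7 bears the carbonyl oxygen O6 and stands between the methylene carbons C4 and C5, while C3 is double-bonded to C8, which bears a methyl group. C4-C7 and C5-C7 break, and no new bond forms between separate atoms. C3-C8 drops to a single bond, C4-C3 rises to a double bond, C8-C5 rises to a double bond, and C7-O6 rises to a triple bond. The varied group sits on C3, an atom that keeps the same neighbours, and C3 stands next to C4, which loses its bond to C7. The products are carbon monoxide, made up of C7 and O6, and an open-chain diene with methylene ends at C4 and C5, the varied group on C3 and the methyl group on C8.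

Either member's barrier starts from the reactant at its lowest located minimum; no structure is optimised anew in the solvent model: the geometries are the gas-phase ones; the kind of energy and the level stay the same throughout: electronic energy, at B3LYP-D3(BJ)/def2-SVP; a gap is called only where it is larger than 1.0 kcal/mol. The oxazol-2-yl member comes to a barrier of 56.8 kcal/mol in the gas phase, the 2-furyl member to one of 58.1 kcal/mol; the gap is 1.3 kcal/mol, and the lower barrier is the oxazol-2-yl member's. In a conductor-like polarizable continuum model of acetonitrile, the oxazol-2-yl member has a barrier of 59.3 kcal/mol and the 2-furyl member one of 60.3 kcal/mol; the gap, 1.0 kcal/mol, is too close to call. Set against the gas phase, the conductor-like model of acetonitrile moves the oxazol-2-yl member's barrier by +2.5 kcal/mol and the 2-furyl member's by +2.2 kcal/mol; the gap between the two, counted as the 2-furyl member's barrier less the oxazol-2-yl member's, changes from +1.3 kcal/mol to +1.0 kcal/mol, by 0.3 kcal/mol. Taking the counted pairs of the class together, 320 pairs of 264 reactions, by size, the median move is 2.0 kcal/mol for a barrier and 0.3 kcal/mol for a gap, and eight gaps of ten move by 0.6 kcal/mol or less; the order that is called in the gas phase, in 131 pairs, stands in the conductor-like model of acetonitrile in 116, is turned round in none and is too close to call in 15; the count takes in this pair too. As for a further pair of this class, the gap in the conductor-like model of acetonitrile is estimated as the gap in the gas phase, plus or minus 0.6 kcal/mol in eight cases of ten; a single barrier is another matter: its median move, 2.0 kcal/mol, is at least twice the gap's, 0.3 kcal/mol; these numbers leave aside how near the continuum model comes to the truth. For this pair the gap's move is 0.3 kcal/mol: within the 0.6 kcal/mol that covers eight cases of ten; the order of the two is called in the gas phase and too close to call in the conductor-like model of acetonitrile.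

How often such an estimate holds was counted on some computed cases of the class; for further cases it may hold less often.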